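Question: for the fragmentation `C[CH:6]([CH:1]=O)[C:3](O)(O)[OH:5]>>C[CH:6]=[C:3](O)O.O=[CH:1][OH:5]`, how high is the barrier at each of the levels applied to it, and by how much does each differ from the level of the geometry?

Answer. Start from the reactant as drawn, `C[CH:6]([CH:1]=O)[C:3](O)(O)[OH:5]`. C6 is the central carbon: it bears a methyl group, the aldehyde carbon C1 and the carbon C3. C3 carries three hydroxyl groups, and O5 is the oxygen of one of them. C1 carries its carbonyl oxygen and one hydrogen. The products are `C[CH:6]=[C:3](O)O` and `O=[CH:1][OH:5]`. In the second of these, O5 sits on C1, so the hydroxyl group has moved from one neighbour of C6 to the other neighbour. Read bond by bond: C1-O5 forms, C6-C1 breaks, C3-O5 breaks, and C3-C6 rises to a double bond. At the saddle point the reacting atoms C1, O5, C3 and C6 form a ring of four atoms.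

What does this exchange cost, and what does the reaction energy come to? A convention is needed before any energy is named: the level is B3LYP-D3(BJ)/def2-SVP in the gas phase and the energies are given in electronic energy, unless something else is named; a barrier is counted from the minimum at the reactant end of the path. The saddle point and the minima on both sides were optimised at that level, and the other levels are single points on those structures.

For the barriers, the barrier in electronic energy above the minimum at the reactant end of the path in the gas phase, always with the saddle point and the minima on both sides as optimised at B3LYP-D3(BJ)/def2-SVP, comes to 47.1 kcal/mol at B3LYP-D3(BJ)/def2-SVP, 47.4 kcal/mol at B3LYP/def2-SVP and 52.7 kcal/mol at M06-2X/def2-TZVP.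

Now the reaction energies. The geometry's own level yields a 7.9 kcal/mol reaction energy in electronic energy between the minima at the two ends of the path at B3LYP-D3(BJ)/def2-SVP in the gas phase. With the dispersion term left out, the calculation finds a 6.6 kcal/mol reaction energy in electronic energy between the minima at the two ends of the path at B3LYP/def2-SVP//B3LYP-D3(BJ)/def2-SVP in the gas phase. The remaining level returns a 10.0 kcal/mol reaction energy in electronic energy between the minima at the two ends of the path at M06-2X/def2-TZVP//B3LYP-D3(BJ)/def2-SVP in the gas phase.

The shifts of the barrier come next, in the same order of levels. As for dispersion, at B3LYP-D3(BJ)/def2-SVP, in electronic energy, the D3(BJ) dispersion term moves the barrier, counted from the minimum at the reactant end of the path, by 0.3 kcal/mol, which counts as about the same. As for the remaining level, set against B3LYP-D3(BJ)/def2-SVP, M06-2X/def2-TZVP//B3LYP-D3(BJ)/def2-SVP raises the barrier, counted from the minimum at the reactant end of the path, by 5.5 kcal/mol, both in electronic energy in the gas phase.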